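`C=[C:6](C#N)[CH2:7][O:8][C:4](N)=O`

On C6 sit a cyano group and a terminal methylene joined to it by a double bond; next to it stands the methylene C7, which carries O8, and O8 is tied to C4, the carbonyl carbon of a carbamate that also bears an amino group: `C=[C:6](C#N)[CH2:7][O:8][C:4](N)=O>>[O:8]=[CH2:7].C=[C:6](C#N)[C:4](N)=O`. A carbon-carbon bond forms, a carbon-carbon bond breaks, a carbon-oxygen bond breaks and a carbon-oxygen single bond becomes a double bond: this pattern the step shares with the other members of its class, steps that start from one molecule, all from two public data sets, all recomputed alike. Of a structure only the changing bonds, and which of them have an atom in common, decide on membership; 10 non-hydrogen atoms is the largest member's size. The starting material is a single open-chain molecule, a cyanoallyl carbamate, and in it O8 and C7 stand between C4 and C6. C4-C6 forms, joining the carbamate carbon to the alkene carbon. C7-C6 breaks and C4-O8 breaks in the same step, while C7-O8 rises to a double bond. At the saddle point C4, C6, C7 and O8 form a ring of four atoms. One molecule gives two. The new small molecule is formaldehyde, `[CH2:7]=[O:8]`, with its carbon C7 double-bonded to O8. The other product, `C=[C:6](C#N)[C:4](N)=O`, is a cyanoacrylamide, where C4 is now an amide carbon bearing C6 in place of O8, and C6 bears C4 in place of C7. Geometries from B3LYP-D3(BJ)/def2-SVP; on them electronic energies in the gas phase, barriers from the minimum at the reactant end of the path. This step's barrier reads 95.9 kcal/mol at B3LYP/def2-SVP and 93.4 kcal/mol at B3LYP-D3(BJ)/def2-SVP, a move by -2.5 kcal/mol. Among the 107 steps of its class computed alike the median move is -1.2 kcal/mol; between -2.2 kcal/mol and -0.3 kcal/mol lie eight of ten: this step lies under the lower end of that span. To estimate the barrier at B3LYP-D3(BJ)/def2-SVP of a next step computed alike, take its barrier at B3LYP/def2-SVP, add the median of the class and keep 1.0 kcal/mol as allowance; eight of ten or more of the counted steps lay inside. For this step the sum of 95.9 kcal/mol and the median is 94.7 kcal/mol; the barrier at B3LYP-D3(BJ)/def2-SVP is 93.4 kcal/mol, 1.3 kcal/mol away, outside the allowance; without the median the distance is 2.5 kcal/mol. This step is one of the 107 steps counted.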